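What do we mean by "the barrier" of this step, when one saddle point can be quoted as several numbers?

Start with the bonds, all readable from the reaction as drawn: `C/[C:9](C1OCCO1)=[S+:5]\[O-:6].OC[C:7]#[CH:2]>>C[C@@:9]1(C2OCCO2)[S:5][O:6][C:7](CO)=[CH:2]1`. C9-C2 and O6-C7 have to be made, joining C9 and O6 of the left-hand molecule to C2 and C7 of the triple bond. C9-S5 drops to a single bond, and C2-C7, drawn triple on the left, is drawn double on the right. The new ring holds five atoms: C9, S5, O6, C7 and C2.

The step drawn here, read from left to right, is a 1,3-dipolar cycloaddition of a sulfine (a thiocarbonyl oxide) to an alkyne. This sulfine has two forms, and this step starts from the one with the larger group on carbon across from the oxygen; its barrier and reaction energy count from that form alone.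

Every number below belongs to one saddle point. How high does it stand above the two molecules? Does that height stay put from one kind of energy to the next? And what becomes of it on the same structures at other levels?

We need a convention before any number: energies are given in electronic energy at ωB97M-V/def2-TZVP//B3LYP-D3(BJ)/def2-SVP in the gas phase and a barrier is counted from the separated molecules, unless something else is named. Bare electronic energy is where we begin, and the calculation finds an 18.1 kcal/mol barrier in electronic energy above the separated molecules at ωB97M-V/def2-TZVP//B3LYP-D3(BJ)/def2-SVP in the gas phase.

Now take the kinds of energy one at a time. Zero-point energy is the vibrational energy that a molecule keeps even in its lowest state. Counting it, the step has a 19.7 kcal/mol barrier in electronic energy with zero-point energy above the separated molecules at ωB97M-V/def2-TZVP//B3LYP-D3(BJ)/def2-SVP in the gas phase. Enthalpy comes next, with an 18.6 kcal/mol barrier in enthalpy above the separated molecules at ωB97M-V/def2-TZVP//B3LYP-D3(BJ)/def2-SVP in the gas phase. Free energy in the harmonic treatment brings a 33.5 kcal/mol barrier in free energy (harmonic, 1 atm) above the separated molecules at ωB97M-V/def2-TZVP//B3LYP-D3(BJ)/def2-SVP in the gas phase. With the low modes after Grimme, the free energy comes to a 33.7 kcal/mol barrier in free energy (low modes after Grimme, 1 atm) above the separated molecules at ωB97M-V/def2-TZVP//B3LYP-D3(BJ)/def2-SVP in the gas phase. The standard state is the remaining choice. Going to the molar state, the harmonic treatment gives a 31.6 kcal/mol barrier in free energy (harmonic, 1 M) above the separated molecules at ωB97M-V/def2-TZVP//B3LYP-D3(BJ)/def2-SVP in the gas phase. The treatment after Grimme, in that same state, gives a 31.8 kcal/mol barrier in free energy (low modes after Grimme, 1 M) above the separated molecules at ωB97M-V/def2-TZVP//B3LYP-D3(BJ)/def2-SVP in the gas phase.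

Next, hold the structures still and change only the method that prices them. One set of structures, the saddle point and the minima on both sides as optimised at B3LYP-D3(BJ)/def2-SVP, gives a barrier in electronic energy above the separated molecules in the gas phase of 5.3 kcal/mol at B3LYP-D3(BJ)/def2-SVP, 18.5 kcal/mol at M06-2X/def2-TZVP, 10.7 kcal/mol at ωB97X-D/def2-SVP and 18.1 kcal/mol at ωB97M-V/def2-TZVP. Looked at as shifts, going from B3LYP-D3(BJ)/def2-SVP to ωB97X-D/def2-SVP//B3LYP-D3(BJ)/def2-SVP, in electronic energy in the gas phase, raises the barrier, counted from the separated molecules, by 5.4 kcal/mol. For the remaining level, going from B3LYP-D3(BJ)/def2-SVP to M06-2X/def2-TZVP//B3LYP-D3(BJ)/def2-SVP, in electronic energy in the gas phase, raises the barrier, counted from the separated molecules, by 13.2 kcal/mol.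

That leaves the place where the step leads. The step ends on a reaction energy of -44.8 kcal/mol in electronic energy between the minima at the two ends of the path at ωB97M-V/def2-TZVP//B3LYP-D3(BJ)/def2-SVP in the gas phase. It also ends on a reaction energy of -51.3 kcal/mol in electronic energy between the minima at the two ends of the path at B3LYP-D3(BJ)/def2-SVP in the gas phase.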